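In the reaction `O=c1o[cH:5][cH:3][cH:2][cH:1]1.N#Cc1ccc([CH:8]=[CH2:6])cc1>>N#Cc1ccc([C@@H:8]2[C@@H:5]3OC(=O)[C@@H:1]([CH:2]=[CH:3]3)[CH2:6]2)cc1`, the groups on and next to the reacting atoms can be read directly from the drawing. One partner is a pyrone, a ring of six atoms made up of five carbons and one oxygen, with a carbonyl group on the carbon beside that oxygen. C1 stands directly next to the carbonyl carbon, and C5 carries the ring oxygen. Between them lie C2 and C3, each bearing one hydrogen. Written with localised bonds, the ring has double bonds at C1-C2 and C3-C5, with a single bond at C2-C3 between them. The other partner is a styrene: an aryl ring that bears a vinyl group and, para to it, a cyano group. C8 is the vinyl carbon attached to the aryl ring, and C6 is the methylene end. Neither partner carries a formal charge.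

The product shows which ends meet. C6 is joined to C1, the carbon next to the carbonyl group, and C8 is joined to C5, the carbon that bears the oxygen. C1-C6 and C5-C8 are the two new bonds, and both form in the same step. A ring of six carbons results, running C1, C2, C3, C5, C8, C6. The carbonyl carbon and the ring oxygen stay in the product as a bridge between C1 and C5. The aryl ring and the cyano group pass into the product unchanged as drawn, with the aryl group now on C8. C1, C5 and C8 each carry one hydrogen in the product, and all three are drawn as stereocentres.

No structure was relaxed in a solvent: each number there rests on single points at the gas-phase geometries and is set against the gas phase; energies are electronic, at B3LYP-D3(BJ)/def2-SVP, the barrier counted from the complex of the two partners; 0.5 kcal/mol or less counts as about the same. The calculation arrives at a barrier of 22.8 kcal/mol in the gas phase for this step. Acetonitrile lowers the barrier by 1.2 kcal/mol in the conductor-like model and lowers it by 1.5 kcal/mol in SMD. Toluene lowers the barrier by 0.5 kcal/mol in the conductor-like model and lowers it by 0.6 kcal/mol in SMD: the first counts as about the same as in the gas phase. Of the two solvents in the conductor-like model, acetonitrile gives the lower barrier, by 0.7 kcal/mol. Charges are IAO charges. The labelled atoms as drawn are C1, C2, C3 and C5 of the pyrone ring and the two vinyl carbons C6 and C8; at them C1-C6 and C5-C8 form, C2-C3 rises to a double bond, and C1-C2, C3-C5 and C6-C8 each drop to a single bond. At the transition state the labelled atoms bear about as much charge, signs aside, as at the reactant end of the path. In every 100 steps computed alike whose labelled atoms bear about as much charge, signs aside, at the transition state, acetonitrile in the conductor-like model lowers the barrier in 48, raises it in 17 and leaves it about the same in 35: this step belongs to the 48 with the lower barrier; in SMD acetonitrile lowers this step's barrier.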